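Which bonds have to be made and broken in `COC(=O)[C@@:1]12[C@H](C)[C@@H]([N+](=O)[O-])[C@@H:3]([CH:4]=[CH:2]1)[O:7][C:5]2=O>>COC(=O)[C:1]1=[CH:2][CH:4]=[CH:3][C@H]([N+](=O)[O-])[C@H]1C.O=[C:5]=[O:7]`? Two bonds break, C1-C5 and C3-O7, and no bond forms between atoms that were apart. The remaining changes fall on bonds already in place: C1-C2 rises to a double bond, C4-C3 rises to a double bond, O7-C5 rises to a double bond, and C2-C4 drops to a single bond.

What is the reactant, atom by atom? `COC(=O)[C@@:1]12[CH:2]=[CH:4][C@@H:3]([O:7][C:5]1=O)[C@H]([N+](=O)[O-])[C@H]2C` is a bicyclic lactone. Its six-membered carbon ring runs through C1, C2, C4 and C3, then through the carbon bearing the nitro group and the carbon bearing the methyl group, and back to C1. C1 and C3 are the bridgeheads. A bridge of two atoms links them: C5, the lactone carbonyl carbon, stands on C1, and O7, the ring oxygen, stands on C3. C1 also carries the methyl ester group. C2 and C4 share the one carbon-carbon double bond of the reactant.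

What leaves? Cutting C1-C5 and C3-O7 takes that bridge out whole, so C5 keeps both of its oxygens and departs as `O=C=O`.

What stays behind? The six-membered ring remains closed, and it is now `COC(=O)[C:1]1=[CH:2][CH:4]=[CH:3][C@H]([N+](=O)[O-])[C@H]1C`. Its two double bonds lie at C1-C2 and C4-C3, linked through C2-C4, so the ring holds a conjugated diene with the ester group on C1. The carbons bearing the methyl group and the nitro group keep every bond they had as drawn. No hydrogen moves in this step.

How high is the saddle point between these structures?

Energies are electronic, at B3LYP-D3(BJ)/def2-SVP; the barrier is counted from the minimum at the reactant end of the path; each number in a solvent rests on single points at the gas-phase geometries and is set against the gas phase; 0.5 kcal/mol or less counts as about the same. In the calculation, the step has a barrier of 29.6 kcal/mol in the gas phase.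

With the conductor-like model, acetonitrile lowers the barrier by 1.1 kcal/mol; toluene lowers it by 0.5 kcal/mol: the second counts as about the same as in the gas phase. With SMD, acetonitrile lowers the barrier by 0.9 kcal/mol; toluene lowers it by 0.3 kcal/mol: the second counts as about the same as in the gas phase. The conductor-like model and SMD lie within 0.5 kcal/mol of each other in the barrier, for each solvent.

Charges are IAO charges. The labelled atoms are C1, the ring carbon bearing the ester group; C2 and C4, the two alkene carbons of the reactant; C3, the ring carbon bearing the lactone oxygen; C5, the lactone carbonyl carbon; and O7, that lactone oxygen; at these atoms C1-C5 and C3-O7 break, C1-C2, C4-C3 and O7-C5 each rise to a double bond, and C2-C4 drops to a single bond. Signs aside, the labelled atoms bear about as much charge at the transition state as at the reactant end of the path. Of every 100 steps computed alike whose labelled atoms bear about as much charge, signs aside, at the transition state, acetonitrile in the conductor-like model lowers the barrier in 46, leaves it about the same in 36 and raises it in 18: this step is one of the 46 with the lower barrier; in SMD acetonitrile lowers this step's barrier. On the same geometries the more reliable ωB97M-V/def2-TZVP gives this step a gas-phase barrier of 37.2 kcal/mol.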